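The ring partner in both reactions is `O=c1o[cH:6][cH:8][cH:5][c:1]1F`. It carries a fluorine on C1, and C1 stands next to the ring's carbonyl carbon. C6 sits at the other end of the reacting stretch, bonded to the ring oxygen and carrying a hydrogen; C5 and C8 lie between them.

The alkyne partner is `c1coc([C:2]#[CH:9])c1` in the 2-furyl member and `[CH:9]#[CH:2]` in the hydrogen member. C9 carries a hydrogen in both. C2 carries the 2-furyl group in one member and a hydrogen in the other, and that is the one change.

Drawn with labels, the 2-furyl reaction is `O=c1o[cH:6][cH:8][cH:5][c:1]1F.c1coc([C:2]#[CH:9])c1>>O=C1O[C@H:6]2[CH:8]=[CH:5][C@:1]1(F)[CH:9]=[C:2]2c1ccco1`. Two bonds form, C1-C9 and C6-C2. C5-C8 rises to a double bond, C1-C5 and C8-C6 drop to a single bond, and C2-C9 drops from a triple to a double bond. The group sits directly on an atom that gains a bond.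

What does the group on C2 do to the barrier? Energies are given in electronic energy at ωB97M-V/def2-TZVP//B3LYP-D3(BJ)/def2-SVP in the gas phase, unless something else is named, and a barrier is counted from the separated molecules. In the calculation, going from the hydrogen member to the 2-furyl member lowers the barrier in electronic energy above the separated molecules at ωB97M-V/def2-TZVP//B3LYP-D3(BJ)/def2-SVP in the gas phase by 1.7 kcal/mol, from 21.3 kcal/mol to 19.6 kcal/mol.

Where on the path does the transition state stand in each member? By bond order is meant the Wiberg bond order in the IAO basis, by charge the IAO charge, at B3LYP-D3(BJ)/def2-SVP. The transition state is early in both members.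

The group stands on C2. The bond to look at then is C6-C2, set beside C1-C9. How do the two new bonds stand in the hydrogen member? At the transition state of the hydrogen member, C6-C2 and C1-C9 are about equally far along. And with the 2-furyl group in place? C1-C9 and C6-C2 are about equally far along at the transition state of the 2-furyl member.

Set member against member, the two members are about the same in the share of its change in bond order that C1-C9 has made, the share of its change in bond order that C6-C2 has made, the charge on C1, the charge on C6 and the charge on C9, all at the transition state.

One reacting atom is still open: C2, the carrier of the group. What charge does it hold at the transition state? The charge on C2 at the transition state of the 2-furyl member, -0.06 e, is more positive than that at the transition state of the hydrogen member, -0.20 e.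

Where does the step end? The 2-furyl member closes to `O=C1O[C@H]2C=C[C@]1(F)C=C2c1ccco1`, the hydrogen member to `O=C1O[C@H]2C=C[C@]1(F)C=C2`. The reaction energy in electronic energy between the separate, relaxed molecules of the two sides at ωB97M-V/def2-TZVP//B3LYP-D3(BJ)/def2-SVP in the gas phase for the hydrogen member, -40.9 kcal/mol, is higher than that for the 2-furyl member, -43.2 kcal/mol.

And the two barriers on the level that gave the structures? The barrier in electronic energy above the separated molecules at B3LYP-D3(BJ)/def2-SVP in the gas phase for the hydrogen member, 17.4 kcal/mol, is higher than that for the 2-furyl member, 15.1 kcal/mol.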